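Notes to self, the step in question: `c1(C(=O)N/N=C/c2sc(Br)cc2)c(C)n(N[c:7]2[cH:5][cH:6]c(cc2)F)nn1.[CH3:8]>>FC1[CH:6][C@H:5]([CH3:8])[C:7](Nn2nnc(c2C)C(N/N=C/c2sc(Br)cc2)=O)=CC=1`.

First thing, the forecaster pictured the methyl radical adding to a ring carbon of the fluorinated anilino ring. The change drawn is an attack of a small carbon radical at a ring carbon of a six-membered aromatic ring. As drawn, C5 carries a hydrogen and sits between C6 and C7, and C7 bears the amino nitrogen that links the ring to the triazole. In the product drawing, C5 bears the new methyl group and C6 carries the radical.

The forecaster reasoned that C5 would change from aromatic to tetrahedral as C5-C8 forms. It reasoned that the spin should spread over C6 and the other ring positions in the adduct. The forecaster judged that a strong new carbon-carbon sigma bond should outweigh the lost aromatic ring, and that the step should be clearly exothermic. An addition of this kind should have an early transition state with a long forming bond and slight pyramidalisation at C5. To the forecaster, the amino nitrogen could stabilise the spin modestly, though the electron-poor triazole should weaken its donation. The fluorine should have only a small effect. The forecaster thought the nearly neutral methyl radical would let these substituents shift the barrier only slightly. The forecaster reasoned from methyl addition to a plain benzene ring as its reference. Radical-stabilising substituents and dispersion attraction from the large polarisable substrate should bring the barrier below that reference. The forecaster expected a forming bond length typical of an early radical addition to an arene.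

Now the calculated side: gas-phase electronic energy is meant, measured from the separated molecules. The neural network potential OrbMol v2 yielded both geometries and energies.

The step has a barrier of 8.2 kcal/mol. The blind forecast of 7.0 kcal/mol for the barrier lies 1.2 kcal/mol under the calculated value. Across the whole step there is a reaction energy that comes to -15.8 kcal/mol between the isolated, relaxed molecules of both sides. The barrier is that of one initial conformer.

Next, the two ring bonds around C5. The calculation gives C5-C6 measuring 1.39 Å in the path's first minimum and C7-C5 measuring 1.39 Å in the path's first minimum. The same two bonds show C5-C6 measuring 1.41 Å in the transition structure and C7-C5 measuring 1.42 Å at the transition state. They come out with C5-C6 of length 1.50 Å at the path's product end and C7-C5 measuring 1.50 Å at the product end of the path.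

Last, the new bond itself. The computed structures give C5-C8 measuring 1.55 Å at the path's product end, and they give C5-C8 measuring 2.18 Å at the saddle point. The guess of 2.27 Å for C5-C8 is 0.09 Å longer than the calculated value. The potential imitates ωB97M-V in def2-TZVPD. To agree with DFT on similar steps, the energy of the separated reactants was raised by four tenths of a kcal/mol.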